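As drawn in `CC(=O)[N-:6]/[N+:5](C)=[N:7]/C(F)F.C[C:2]#[CH:8]>>CC(=O)[N:6]1[N:5](C)[N:7](C(F)F)[CH:8]=[C:2]1C`, the three-nitrogen chain carries an acetyl group on N6, a methyl group on N5 and a difluoromethyl group on N7. N6 bears the formal negative charge and N5 the positive one. On the other partner, propyne, C2 bears the methyl group and C8 the hydrogen. The step drawn here, read from left to right, is a 1,3-dipolar cycloaddition of an azimine to an alkyne. The new bonds N7-C8 and N6-C2 close a ring of five atoms, and N7-N5 drops to a single bond.

The forecaster reasoned from the addition of an azide to an alkyne as its benchmark. It reasoned that the acylated N6 would leave a high-lying occupied orbital and that the difluoromethyl group would lower the unoccupied orbital. The frontier gap to propyne should then be narrower, and that should lower the barrier. It expected the substituents on all three nitrogens to work against that gain. It expected bending the dipole and the alkyne to cost energy as well. The forecaster concluded that the barrier should lie below the benchmark.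

For the reaction energy, the forecaster reasoned that two strong carbon-nitrogen bonds would replace a weak nitrogen-nitrogen pi bond and one alkyne pi bond. It reasoned that the product would lack the extra stabilisation of a triazole. It expected repulsion among the lone pairs of three adjacent nitrogens to reduce the gain further. The forecaster concluded that the step should be exothermic.

What follows is electronic energy at ωB97M-V/def2-TZVP on geometries from B3LYP-D3(BJ)/def2-SVP in the gas phase wherever nothing else is named, with each barrier counted from the separated molecules. The calculation gives a 14.7 kcal/mol barrier in electronic energy above the separated molecules at ωB97M-V/def2-TZVP//B3LYP-D3(BJ)/def2-SVP in the gas phase. The blind forecast of 13.0 kcal/mol for the barrier in electronic energy above the separated molecules at ωB97M-V/def2-TZVP//B3LYP-D3(BJ)/def2-SVP in the gas phase came out 1.7 kcal/mol too low, which counts as a hit.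

Zero-point energy comes next, with a 16.0 kcal/mol barrier in electronic energy with zero-point energy above the separated molecules at ωB97M-V/def2-TZVP//B3LYP-D3(BJ)/def2-SVP in the gas phase. The enthalpy of activation is the heat content of the saddle point minus that of the separated reactants, with vibrational and thermal terms included. The enthalpy column holds a 15.2 kcal/mol barrier in enthalpy above the separated molecules at ωB97M-V/def2-TZVP//B3LYP-D3(BJ)/def2-SVP in the gas phase. Free energy then enters, and the harmonic treatment comes to a 28.2 kcal/mol barrier in free energy (harmonic, 1 atm) above the separated molecules at ωB97M-V/def2-TZVP//B3LYP-D3(BJ)/def2-SVP in the gas phase. Treating the low modes after Grimme leaves a 28.2 kcal/mol barrier in free energy (low modes after Grimme, 1 atm) above the separated molecules at ωB97M-V/def2-TZVP//B3LYP-D3(BJ)/def2-SVP in the gas phase. The change of standard state brings a 26.3 kcal/mol barrier in free energy (harmonic, 1 M) above the separated molecules at ωB97M-V/def2-TZVP//B3LYP-D3(BJ)/def2-SVP in the gas phase and a 26.3 kcal/mol barrier in free energy (low modes after Grimme, 1 M) above the separated molecules at ωB97M-V/def2-TZVP//B3LYP-D3(BJ)/def2-SVP in the gas phase.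

Turning to the level of theory, with the saddle point and the minima on both sides kept as optimised at B3LYP-D3(BJ)/def2-SVP, the barrier in electronic energy above the separated molecules in the gas phase comes to 8.0 kcal/mol at B3LYP-D3(BJ)/def2-SVP, 6.8 kcal/mol at B3LYP-D3(BJ)/6-31G(d), 9.5 kcal/mol at M06-2X/6-31G(d), 11.6 kcal/mol at ωB97X-D/def2-SVP and 14.7 kcal/mol at ωB97M-V/def2-TZVP. Taken one at a time, set against B3LYP-D3(BJ)/def2-SVP, B3LYP-D3(BJ)/6-31G(d)//B3LYP-D3(BJ)/def2-SVP lowers the barrier, counted from the separated molecules, by 1.2 kcal/mol, both in electronic energy in the gas phase. In the second comparison, set against B3LYP-D3(BJ)/def2-SVP, M06-2X/6-31G(d)//B3LYP-D3(BJ)/def2-SVP raises the barrier, counted from the separated molecules, by 1.5 kcal/mol, both in electronic energy in the gas phase. A third comparison completes the set: set against B3LYP-D3(BJ)/def2-SVP, ωB97X-D/def2-SVP//B3LYP-D3(BJ)/def2-SVP raises the barrier, counted from the separated molecules, by 3.6 kcal/mol, both in electronic energy in the gas phase.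

Continuum solvent comes last. Going from the gas phase to a conductor-like polarizable continuum model of acetonitrile at B3LYP-D3(BJ)/def2-SVP, in electronic energy, raises the barrier, counted from the separated molecules, by 2.8 kcal/mol, while going from the gas phase to the SMD (solvation model based on density) continuum model of acetonitrile at B3LYP-D3(BJ)/def2-SVP, in electronic energy, raises the barrier, counted from the separated molecules, by 2.3 kcal/mol. The toluene models form a second pair: going from the gas phase to a conductor-like polarizable continuum model of toluene at B3LYP-D3(BJ)/def2-SVP, in electronic energy, raises the barrier, counted from the separated molecules, by 1.6 kcal/mol, and going from the gas phase to the SMD (solvation model based on density) continuum model of toluene at B3LYP-D3(BJ)/def2-SVP, in electronic energy, moves the barrier, counted from the separated molecules, by 1.0 kcal/mol, which counts as about the same.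

The step comes with a -58.4 kcal/mol reaction energy in electronic energy between the minima at the two ends of the path at B3LYP-D3(BJ)/def2-SVP in the gas phase. It also carries a -60.0 kcal/mol reaction energy in electronic energy between the minima at the two ends of the path at ωB97M-V/def2-TZVP//B3LYP-D3(BJ)/def2-SVP in the gas phase. Next stands a -65.7 kcal/mol reaction energy in electronic energy between the separate, relaxed molecules of the two sides at ωB97M-V/def2-TZVP//B3LYP-D3(BJ)/def2-SVP in the gas phase. The blind forecast of -48.0 kcal/mol for the reaction energy in electronic energy between the separate, relaxed molecules of the two sides at ωB97M-V/def2-TZVP//B3LYP-D3(BJ)/def2-SVP in the gas phase came out 17.7 kcal/mol too high.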